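`O1Cc2ccccc2[N:2](C1=O)[CH:9]1[CH2:3][CH2:5][N:7]([CH2:8][CH2:1]1)[c:6]1c(cc(C(N(C2CCCCC2)C)=O)c[cH:4]1)[N+](=O)[O-]`

The part that moves is the saturated ring C8-C1-C9-C3-C5-N7 of this molecule: `O1Cc2ccccc2[N:2](C1=O)[CH:9]1[CH2:3][CH2:5][N:7]([CH2:8][CH2:1]1)[c:6]1c(cc(C(N(C2CCCCC2)C)=O)c[cH:4]1)[N+](=O)[O-]`. No bond forms or breaks: this is a piperidine ring leaving its chair. Around that ring, C8 and C5 flank N7, while C1 and C3 flank C9, and all four of these carbons are methylene groups. N7 is bonded to C6 of a benzene ring. On that benzene ring, a nitro group sits on the carbon beside C6, C4 on the other side bears hydrogen, and the carbon opposite C6 carries an amide whose nitrogen holds a methyl and a cyclohexyl group. Across the saturated ring from N7, C9 carries N2, the nitrogen of a cyclic carbamate fused to another benzene ring. Both energies and geometries come from OrbMol v2, a neural network potential. The drawing leaves several questions open. Which chair does the ring start from, and which form does it reach? Does N7 stay flat or turn pyramidal on the way? How deep is the pucker at each point? How far does the aryl group turn about C6-N7, with the nitro group beside it? What does the passage cost, and do the two ends lie level? The chair is the one in which N2 on C9 is equatorial. From the chair the ring moves to a boat-like form. The potential approximates ωB97M-V in def2-TZVPD. The ring's puckering amplitude goes from 0.57 Å in the chair to 0.58 Å at the transition state and to 0.76 Å in the boat-like form. The total of the bond angles around N7 goes from about 360° in the chair to 360° at the transition state and to about 355° in the boat-like form. At the transition state the twist about C6-N7 (zero when flat) comes to about 20°. Energies are gas-phase electronic energy, counted from the first minimum, unless noted. The passage from the chair requires a barrier of 7.4 kcal/mol in electronic energy and a free energy barrier of 8.1 kcal/mol at 298 K (Grimme's treatment of low modes). The path was traced from one initial conformer. The end minus the start comes to 0.9 kcal/mol in electronic energy, and the two count as level. In free energy at 298 K the end lies at 1.4 kcal/mol against the start. The step stops short of the opposite chair, which was not calculated.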